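What did the forecaster have to work with? Only the drawn structures, the bonds that change, and the question asked. It saw nothing that comes out of the calculation: neither an energy nor a distance.

The reaction is `C=[C:2](/[CH:4]=[CH:7]\C)[CH:6](N)[OH:3]>>N[CH:6]=[O:3].C=[C:2]=[CH:4][CH2:7]C`. The reactant `C=[C:2](/[CH:4]=[CH:7]\C)[CH:6](N)[OH:3]` carries a hydroxyl group and an amino group on C6, and C6 is bonded to C2. Between reactant and products O3-H3 breaks, C6-C2 breaks, and C7-H3 forms. The products are `N[CH:6]=[O:3]` and `C=[C:2]=[CH:4][CH2:7]C`. The reacting atoms H3, O3, C6, C2, C4 and C7 form a ring of six atoms at the transition state.

How high did the forecaster think the barrier would be? The forecaster reasoned that the carbonyl group made at C6 would be an amide, stabilised by the lone pair on nitrogen. It expected this stabilisation of the product side to pull the barrier down. The forecaster argued that two things would work against this: the new unsaturation would appear as an allene, and a carbon-carbon single bond would have to be given up. The forecaster concluded that the barrier should come out somewhat under the range it thought usual for unactivated cleavages of this type.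

Where did it put the hydrogen? The forecaster pictured a hydrogen shared between oxygen and carbon in the ring. It expected the bond to oxygen to be stretched but not gone, and it expected the bond to carbon to be partly made but long.

What look did it give the transition state? The forecaster judged that the hydrogen would sit roughly in the middle. It reasoned that the carbon-carbon bond would be only partly broken and that the amide stabilisation would be only partly realised. The forecaster concluded that the transition state should be central.

The RGD1 data set gives the saddle point and the energies: electronic energies at B3LYP-D3/TZVP in the gas phase, each side as the set optimised it, each molecule on its own. Ours, on the set's geometries, are the bond orders (Wiberg, IAO basis) and the IAO charges, at B3LYP-D3(BJ)/def2-SVP. The set assigned the saddle point to this reaction with a trained classifier, and it reports no path followed from it at a DFT level.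

Where is the hydrogen at the saddle point? On the carbon side the optimised structure has C7-H3 measuring 1.41 Å at the transition state. The forecast of 1.40 Å for C7-H3 was 0.01 Å too short, which counts as a hit.

On the oxygen side the same structure shows O3-H3 measuring 1.21 Å. For this distance, the forecast of 1.25 Å for O3-H3 was 0.04 Å too long, which counts as a hit.

What of the carbon-carbon bond that breaks? The geometry has C6-C2 measuring 2.16 Å, and the bond orders give a C6-C2 bond order of 0.38.

How far has each bond come? In shares of the change in bond order, C7-H3 has made 39% of its change in bond order, and O3-H3 has made 46% of its change in bond order. Next to these, C6-C2 has made 60% of its change in bond order. Over the set, the three forming and breaking bonds have made 48% of their change in bond order on average, and the analysis adds a synchronicity of 0.88 at the transition state. On the look of the transition state: the blind forecast that the transition state would be central holds: the saddle point is central.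

What do the two sides cost against each other? The calculation finds a reaction energy that comes to 3.8 kcal/mol. For the back reaction there is a reverse barrier of 41.0 kcal/mol above the separate products.

How high is the climb in the forward direction? The data set's energies yield a barrier of 44.8 kcal/mol above the reactant. The blind forecast of 33.0 kcal/mol for the barrier was 11.8 kcal/mol too low.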